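What could the forecaster see, and what lay hidden from it? It saw the structures, the bonds that change, the level and the medium, and the numbers of the calculation stayed out of its view. So the drawing is the place to begin: `C[Si:5](C)(c1cccc(Cl)c1)[CH2:8][C:7]#[N:9]>>C[Si:5](C)(c1cccc(Cl)c1)[N:9]=[C:7]=[CH2:8]`. The step drawn here, read from left to right, is a 1,3 shift of silicon from carbon to nitrogen in alpha-silyl nitriles.

What can anyone read off this drawing? On the left, Si5 carries two methyl groups, a chlorinated aryl ring and the methylene carbon C8. C8 is joined to the nitrile carbon C7, and C7 is bound to N9. On the right, N9 is bound to Si5, and C7 stands between N9 and a methylene end. Si5-C8 breaks and the new bond Si5-N9 forms. In the drawing, C8-C7 rises to a double bond and the C7-N9 triple bond drops to a double bond.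

What would a reader of these structures make of them? The forecaster reasoned that silicon would expand its coordination and sit between C8 and N9 with five neighbours. It judged that the cyano nitrogen would be a nucleophile of no great strength. It reasoned that the main cost would be bending the linear nitrile and closing the small ring. It thought that the chlorine on the ring would make silicon a bit more electrophilic and would lower the climb only marginally. The forecaster argued that silicon would tolerate the bridging geometry. From those costs the forecaster inferred a figure for the barrier. It expected Si5-C8 to be clearly stretched but unbroken at the saddle point. It expected Si5-N9 to stand beyond the length of a normal bond between those two atoms. The forecaster reasoned that the two isomers should be close in energy and that silicon should bridge symmetrically, so the saddle point should lie in the middle of the path.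

How high is the climb? Any height needs its convention stated. What follows is electronic energy at ωB97M-V/def2-TZVP on geometries from B3LYP-D3(BJ)/def2-SVP in the gas phase, with each barrier counted from the minimum at the reactant end of the path, wherever nothing else is named. The calculation gives a barrier of 52.6 kcal/mol in electronic energy above the minimum at the reactant end of the path at ωB97M-V/def2-TZVP//B3LYP-D3(BJ)/def2-SVP in the gas phase. The blind forecast of 38.0 kcal/mol for the barrier in electronic energy above the minimum at the reactant end of the path at ωB97M-V/def2-TZVP//B3LYP-D3(BJ)/def2-SVP in the gas phase proved 14.6 kcal/mol too low.

What stands at the top of that climb? The structure there has a single imaginary frequency of 375i cm-1, and the path runs in one stage. Which motions make up that mode? Of the stretching of the two forming and breaking bonds in the imaginary mode, Si5-N9 makes up 56%.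

How do the two ends of the path compare? The computed answer is a reaction energy that comes to 9.3 kcal/mol in electronic energy between the minima at the two ends of the path at ωB97M-V/def2-TZVP//B3LYP-D3(BJ)/def2-SVP in the gas phase. At this level, the two isomers lie further apart in energy than the forecaster expected.

Now the geometry, one bond at a time. What length does the breaking bond start from? The optimised minimum has Si5-C8 at 1.93 Å at the reactant end of the path, and then the saddle structure shows Si5-C8 at 2.49 Å at the transition state. The forecast of 2.25 Å for Si5-C8 proved 0.24 Å too short.

And the forming bond? Its distance comes out as Si5-N9 at 2.28 Å. The forecast of 2.05 Å for Si5-N9 proved 0.23 Å too short. The other minimum has Si5-N9 at 1.77 Å at the product end of the path.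

Lengths alone leave open how much bonding remains, so bond orders have to be asked for. Bond orders are Wiberg bond orders in the IAO basis and charges are IAO charges, at B3LYP-D3(BJ)/def2-SVP. The structure at the top has Si5-C8 with a bond order of 0.22 at the transition state and Si5-N9 with a bond order of 0.21. The two other bonds on the path stand at C8-C7 with a bond order of 1.33 and C7-N9 with a bond order of 2.32.

Where does the charge go? For silicon, the calculation pairs Si5 with a charge of 1.11 e at the reactant end of the path with Si5 with a charge of 1.24 e at the transition state. For the nitrogen, the same pairing sets N9 with a charge of -0.26 e at the reactant end of the path beside N9 with a charge of -0.39 e at the transition state. For the methylene carbon, it sets C8 with a charge of -0.56 e at the reactant end of the path beside C8 with a charge of -0.54 e at the transition state.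

How far has each bond come? Si5-C8 has covered 75% of the way to its product bond order, while Si5-N9 has covered 23% of the way to its product bond order. At the transition state, Si5-C8 is further along than Si5-N9. The two forming and breaking bonds have made 49% of their change in bond order on average at the transition state. That leaves the position of the saddle point on the path: the blind forecast that the transition state would be central holds: the saddle point is central.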